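Notes to self on a forecast made from structures alone. What the forecaster could see: the two reactants `C[CH:1]=[O:4]` and `[H]/N=[C:8](/C)[O:6]C`, the product `[H]/N=[C:8](/C)[O:4][CH:1](C)[O:6]C`, and the list of bonds that change. What it could not see: any length, bond order or energy of the calculation.

Reading the drawn structures myself. O6-C1 forms and C8-O4 forms, while C8-O6 breaks. C1-O4 is drawn double in the aldehyde and drops to a single bond in the product. The methoxy oxygen O6 sits on C8 in the reactant and on C1 in the product, and O4 sits between C1 and C8 in the product. The four reacting atoms C1, O4, C8 and O6 form a four-membered ring at the transition state.

Now the forecast. The forecaster reasoned that the carbonyl oxygen is a weak nucleophile. It reasoned that the imidate carbon is only moderately electrophilic because the methoxy oxygen and the imine nitrogen both donate into it, but it was mistaken about the nitrogen, which draws electron density from that carbon. The forecaster judged the methoxy group a poor leaving group unless it is handed directly to the carbonyl carbon. With a tight four-centre ring and no acid or base to help, it expected a high barrier. For the geometry, the forecaster pictured C8 close to tetrahedral, and it expected O4 to be fairly close to C8. The forecaster thought that O6 must loosen from C8 before it can bind to C1, but it expected the compact ring to keep O6 near C1 anyway. The forecaster concluded that both new bonds would be somewhat stretched beyond their final lengths and that the breaking bond would be clearly elongated. That look should be neither reactant-like nor product-like, so the position guessed was central.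

The RGD1 data set reports no path followed from this saddle point at a DFT level; it assigned the saddle point to this reaction with a trained classifier. The saddle point and the energies are the set's: electronic energies at B3LYP-D3/TZVP in the gas phase, each side as the set optimised it, each molecule on its own. Ours, at B3LYP-D3(BJ)/def2-SVP on the set's geometries, are the bond orders (Wiberg, IAO basis) and the IAO charges.

Geometry of the ring comes next in these notes. For the methoxy transfer the optimised saddle point has an O6-C1 distance of 1.65 Å at the transition state. On this contact, the forecast of 1.75 Å for O6-C1 was 0.10 Å too long, which counts as a hit. The other new bond appears with a C8-O4 distance of 1.99 Å. The forecast of 1.62 Å for C8-O4 was 0.37 Å too short. The bond that breaks shows a C8-O6 distance of 1.78 Å, and C8-O4 at the transition state, 1.99 Å, is longer than C8-O6, 1.78 Å.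

The bond orders give the same ring in another currency: the bond order of O6-C1 at the transition state, 0.60, is larger than that of C8-O4, 0.29. The breaking bond has a C8-O6 bond order of 0.47 at the transition state, and the carbonyl bond has a C1-O4 bond order of 1.30.

How far has each bond come? In shares of the change: O6-C1 has made 62% of its change in bond order, and C8-O4 has made 28% of its change in bond order. For the breaking bond, C8-O6 has made 55% of its change in bond order. Worth noting for later: C8-O6 is further along than C8-O4 at the transition state. The overall figure: on average the three forming and breaking bonds stand at 48% of their change in bond order at the transition state. As to where the saddle point stands between the two sides, the blind forecast that the transition state would be central holds: the saddle point is central.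

Energies. The calculation finds a -10.1 kcal/mol reaction energy. For the way back there is a reverse barrier above the product that comes to 56.4 kcal/mol. The forward direction has a barrier above the separate reactants that comes to 46.3 kcal/mol. For that height, the blind forecast of 45.0 kcal/mol for the barrier was 1.3 kcal/mol too low, which counts as a hit.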